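Can you walk me through this step, from the two separate molecules to the ring?

Gladly. We start at the reactant end of the path, with the structures as they are drawn: `COC(=O)[C:4]#[N+:6][S-:2].CS(=O)(=O)/[N:1]=[CH:9]/C>>COC(=O)[C:4]1=[N:6][S:2][C@H:9](C)[N:1]1S(C)(=O)=O`. As drawn, from left to right, this step is a 1,3-dipolar cycloaddition of a nitrile sulfide to an imine.

Read the left-hand molecule along its chain. The ester group stands on C4, C4 is triply bonded to N6, and N6 is bonded to S2; N6 carries the formal plus charge and S2 the formal minus charge. The right-hand molecule is drawn with N1 double-bonded to C9; the methanesulfonyl group stands on N1, and a methyl group and a hydrogen stand on C9.

Now look across the arrow. C4 is bonded to N1 there, and S2 to C9, so two bonds form: C4-N1 and S2-C9. The product holds a five-membered ring. N1-C9 drops to a single bond. C4-N6, drawn triple on the left, is drawn double on the right. The formal charges on N6 and S2 are absent from the product as drawn, and C9 is drawn as a stereocentre. C4 keeps the ester group and N1 keeps the methanesulfonyl group.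

Three things stay open: the place of the transition state on the path, its height, and how far the forming bonds have come there.

Two conventions for the numbers: energies are given in electronic energy at B3LYP-D3(BJ)/def2-SVP in the gas phase and a barrier is counted from the complex of the two partners, unless something else is named. For the bonds, by bond order is meant the Wiberg bond order in the IAO basis, by charge the IAO charge.

Take the pairs C4 with N1 and S2 with C9, the atoms to watch along the way. 24% into the stretch of the path in which the bonds change, the electronic energy at B3LYP-D3(BJ)/def2-SVP in the gas phase stands at 8.1 kcal/mol above the complex of the two partners; C4-N1 is 2.27 Å long (bond order 0.15), S2-C9 is 2.91 Å long (0.14).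

Where does the transition state lie? 37% of the stretch of the path in which the bonds change lies before the transition state.

How high does it stand? The calculation gives a barrier of 9.1 kcal/mol in electronic energy above the complex of the two partners at B3LYP-D3(BJ)/def2-SVP in the gas phase. Beside it stands a barrier of 11.4 kcal/mol in electronic energy above the complex of the two partners at ωB97M-V/def2-TZVP//B3LYP-D3(BJ)/def2-SVP in the gas phase.

How far have the two forming bonds come at that point? At the transition state the two forming bonds stand, on average, at 26% of their change in bond order; under 40% counts as early and over 60% as late, so it is early; the per cent of the stretch measures something else, the place on the way. The path runs in one stage.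

Back to C4-N1 and S2-C9 now. 97% into the stretch of the path in which the bonds change, the electronic energy at B3LYP-D3(BJ)/def2-SVP in the gas phase stands at 25.7 kcal/mol below the complex of the two partners; C4-N1 is 1.45 Å long (bond order 1.01), S2-C9 is 2.05 Å long (0.84).

The path goes on beyond the point at 97% of that stretch: the energy there is still 5.3 kcal/mol above the minimum at the product end of the path. In the calculation the step carries a -31.0 kcal/mol reaction energy in electronic energy between the minima at the two ends of the path at B3LYP-D3(BJ)/def2-SVP in the gas phase.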